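`COC[N:2]=[N+:6]=[N-:7].C[C:3]([N+](=O)[O-])=[CH2:9]`

Two bonds have to be made in this step and none has to be broken outright: N2-C3 forms, and N7-C9 forms. The partners are the azide `COC[N:2]=[N+:6]=[N-:7]` and the nitroalkene `C[C:3]([N+](=O)[O-])=[CH2:9]`. In the azide, N2 carries the methoxymethyl group, N6 is the central nitrogen with the formal positive charge, and N7 is the terminal nitrogen with the formal negative charge. In the alkene, C3 bears both the methyl group and the nitro group, while C9 is the unsubstituted methylene end. The substituted nitrogen thus joins the substituted carbon, and the terminal nitrogen joins the methylene carbon. As drawn, C3-C9 drops to a single bond and N2-N6 drops to a single bond, while N6 and N7 give up their formal charges. The product is `COC[N:2]1[N:6]=[N:7][CH2:9][C@:3]1(C)[N+](=O)[O-]`, in which N2, N6, N7, C9 and C3 make up a five-membered ring and C3 has become a stereocentre with four different neighbours. At the saddle point the reacting atoms form a ring of five atoms.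

The saddle point and the minima on both sides were optimised once; every further level is a single point on those structures. How high is the barrier at the level of the optimisation? What does each of the other levels give for the same structures? How far does each of them stand from the level of the optimisation?

An energy needs its convention: the level is B3LYP-D3(BJ)/def2-SVP in the gas phase and the energies are given in electronic energy, unless something else is named; a barrier is counted from the separated molecules. For the approach of azide and alkene, the optimisation itself yields a barrier in electronic energy above the separated molecules at B3LYP-D3(BJ)/def2-SVP in the gas phase that comes to 11.8 kcal/mol. Next in the list of levels stands a barrier in electronic energy above the separated molecules at B3LYP/6-31G(d)//B3LYP-D3(BJ)/def2-SVP in the gas phase that comes to 19.2 kcal/mol. The single point after that comes out as a barrier in electronic energy above the separated molecules at B3LYP/def2-SVP//B3LYP-D3(BJ)/def2-SVP in the gas phase that comes to 19.7 kcal/mol. Then there is a barrier in electronic energy above the separated molecules at M06-2X/def2-TZVP//B3LYP-D3(BJ)/def2-SVP in the gas phase that comes to 20.0 kcal/mol. The two remaining single points provide a barrier in electronic energy above the separated molecules at ωB97X-D/def2-SVP//B3LYP-D3(BJ)/def2-SVP in the gas phase that comes to 15.6 kcal/mol and a barrier in electronic energy above the separated molecules at ωB97X-D/def2-TZVP//B3LYP-D3(BJ)/def2-SVP in the gas phase that comes to 20.4 kcal/mol.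

The shifts are taken in the same order of levels. Going from B3LYP-D3(BJ)/def2-SVP to B3LYP/6-31G(d)//B3LYP-D3(BJ)/def2-SVP, in electronic energy in the gas phase, raises the barrier, counted from the separated molecules, by 7.4 kcal/mol. Going from B3LYP-D3(BJ)/def2-SVP to B3LYP/def2-SVP//B3LYP-D3(BJ)/def2-SVP, in electronic energy in the gas phase, raises the barrier, counted from the separated molecules, by 7.9 kcal/mol. Going from B3LYP-D3(BJ)/def2-SVP to M06-2X/def2-TZVP//B3LYP-D3(BJ)/def2-SVP, in electronic energy in the gas phase, raises the barrier, counted from the separated molecules, by 8.3 kcal/mol. For the remaining pair of levels, going from B3LYP-D3(BJ)/def2-SVP to ωB97X-D/def2-SVP//B3LYP-D3(BJ)/def2-SVP, in electronic energy in the gas phase, raises the barrier, counted from the separated molecules, by 3.9 kcal/mol. Finally, going from B3LYP-D3(BJ)/def2-SVP to ωB97X-D/def2-TZVP//B3LYP-D3(BJ)/def2-SVP, in electronic energy in the gas phase, raises the barrier, counted from the separated molecules, by 8.7 kcal/mol.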